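Two new bonds have to be made in `CC(=O)/[CH:7]=[CH:9]/[CH:4]=[CH2:1].FC[CH:8]=[O:2]>>CC(=O)[C@H:7]1[CH:9]=[CH:4][CH2:1][C@@H:8](CF)[O:2]1`: C1-C8 and C7-O2. What has to give way for them? C8-O2, C1-C4 and C9-C7 each drop to a single bond, and C4-C9 rises to a double bond. The ring of the product holds C1, C4, C9, C7, O2 and C8, six atoms as drawn.

The step drawn here, read from left to right, is a hetero-Diels-Alder reaction of a diene with a heterodienophile.

The transition state is endo, with the acetyl carbonyl group s-cis to the C9-C7 double bond. What remains open is how high that saddle point stands, and a careful reader asks a prior question: high in which energy, and counted from where? Does the number stay put when the kind of energy changes?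

The convention has to be named ahead of any value: unless something else is named, barriers are counted from the separated molecules and given in electronic energy, in the gas phase, at ωB97M-V/def2-TZVP//B3LYP-D3(BJ)/def2-SVP. On that footing the calculation gives a barrier of 22.2 kcal/mol at ωB97M-V/def2-TZVP//B3LYP-D3(BJ)/def2-SVP in the gas phase, in electronic energy, above the separated molecules.

Electronic energy is the bare start. What has to be known next is the effect of counting zero-point energy. Counted that way, the saddle point carries a barrier of 24.8 kcal/mol at ωB97M-V/def2-TZVP//B3LYP-D3(BJ)/def2-SVP in the gas phase, in electronic energy with zero-point energy, above the separated molecules.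

The next term needs a definition. The enthalpy of activation is the enthalpy of the transition state minus that of the separated reactants at the same temperature and pressure. For this step the computed value is a barrier of 23.6 kcal/mol at ωB97M-V/def2-TZVP//B3LYP-D3(BJ)/def2-SVP in the gas phase, in enthalpy, above the separated molecules.

Free energy is the next thing to ask for, and it cannot be named until the low modes and the standard state are named with it. Taken harmonically, the saddle point carries a barrier of 38.4 kcal/mol at ωB97M-V/def2-TZVP//B3LYP-D3(BJ)/def2-SVP in the gas phase, in free energy (harmonic, 1 atm), above the separated molecules. With the low modes treated the other way, the same saddle point has a barrier of 38.8 kcal/mol at ωB97M-V/def2-TZVP//B3LYP-D3(BJ)/def2-SVP in the gas phase, in free energy (low modes after Grimme, 1 atm), above the separated molecules.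

Which standard state is meant? The other choice brings a barrier of 36.5 kcal/mol at ωB97M-V/def2-TZVP//B3LYP-D3(BJ)/def2-SVP in the gas phase, in free energy (harmonic, 1 M), above the separated molecules. With the other standard state and the other low-mode treatment at once, the saddle point stands at a barrier of 36.9 kcal/mol at ωB97M-V/def2-TZVP//B3LYP-D3(BJ)/def2-SVP in the gas phase, in free energy (low modes after Grimme, 1 M), above the separated molecules.

Where does the step lead? The path closes on a -18.6 kcal/mol reaction energy at B3LYP-D3(BJ)/def2-SVP in the gas phase, in electronic energy, between the minima at the two ends of the path. The step shows a -21.3 kcal/mol reaction energy at ωB97M-V/def2-TZVP//B3LYP-D3(BJ)/def2-SVP in the gas phase, in electronic energy, between the minima at the two ends of the path.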